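`C[C@H]1[O:7][C@H:6]2C[C@@:4]12C`

C4-H6 forms, C6-H6 breaks and C6-C4 breaks in the step drawn as `C[C@H]1[O:7][C@H:6]2C[C@@:4]12C>>C[C@H]1[O+:7]=[C-:6]C[C@H:4]1C`. A class here gathers steps in which the same bonds change; in this step a carbon-hydrogen bond forms, a carbon-carbon bond breaks, a carbon-hydrogen bond breaks and a carbon-oxygen single bond becomes a double bond; its fellow members are steps that start from one molecule, from two public data sets, recomputed here. For the class it counts which bonds change and which of them share an atom, nothing else in the molecule; no member has more than 10 non-hydrogen atoms.

The reactant, `C[C@H]1[O:7][C@H:6]2C[C@:4]21C`, is a fused pair of rings with five ring atoms between them. A three-membered ring of C4, C6 and a methylene carbon shares the C6-C4 bond with a four-membered ring, which runs from C6 through O7 to a carbon bearing one methyl group and one hydrogen, and on to C4. In this molecule C4 bears a methyl group and no hydrogen, C6 bears H6, and O7 is an ether oxygen between two carbons. On the way to the product, `C[C@@H:4]1C[C-:6]=[O+:7][C@@H]1C`, C6-H6 breaks and C4-H6 forms, which hands H6 from C6 to its neighbour C4. C6-C4 breaks in the same step, and O7-C6 rises to a double bond. The product has a single five-membered ring of O7, C6, the methylene carbon, C4 and the methyl-bearing carbon next to O7. C4 now bears the former H6 and its methyl group beside two ring neighbours, while C6 has O7 and the methylene carbon as its two neighbours and is drawn with a formal minus charge, the formal plus charge standing on O7. At the saddle point three of the four named atoms form a ring, and the fourth lies outside it.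

Both barriers count from the minimum at the reactant end of the path, at B3LYP-D3(BJ)/def2-SVP, with geometries and harmonic frequencies of that level, as an ideal gas at 298.15 K and 1 atm; in this class one molecule passes through the saddle point. A Gibbs free energy of activation adds to the electronic barrier the changes in zero-point energy, thermal enthalpy and, times minus the temperature, entropy. This step's barrier: 58.7 kcal/mol in electronic energy, 55.7 kcal/mol in free energy; the correction is -3.0 kcal/mol. Among 199 steps of this class the correction runs from -6.1 kcal/mol to -3.2 kcal/mol in four cases of five, with -4.2 kcal/mol as its median; the step told here lies over that range. To estimate a further step of this class, take 4.2 kcal/mol off its electronic barrier and expect to be within 1.9 kcal/mol, as for at least four in five counted steps. Applied here the rule yields 54.5 kcal/mol, the calculation 55.7 kcal/mol; that leaves 1.2 kcal/mol, which is inside the margin; the margin is the greater distance from the median to an end of the range, so a step past the end nearer the median may still fall inside it.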